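`COc1cccc([C:2]2=[C:7](C(F)(F)F)[CH2:1][O:9][C:6](=O)[CH2:8]2)c1`

Let me read the drawing atom by atom. C2 carries an aryl ring with a methoxy group on it. C7 carries the trifluoromethyl group. C2 and C7 are joined by the ring double bond, and neither of them bears a hydrogen. C1 is a methylene group on C7, and it is bonded to the ring oxygen O9. C8 is a methylene group on C2, and it is bonded to the carbonyl carbon C6. C6 also holds O9 and its carbonyl oxygen. So the ring closes through the ester link. I count six atoms in the ring. Here is the step as drawn: `COc1cccc([C:2]2=[C:7](C(F)(F)F)[CH2:1][O:9][C:6](=O)[CH2:8]2)c1>>COc1cccc([C:2]([C:7](C(F)(F)F)=[CH2:1])=[CH2:8])c1.O=[C:6]=[O:9]`.

As drawn, from left to right, this step is a retro-hetero-Diels-Alder loss of carbon dioxide from a 3,6-dihydro-2-pyranone to a diene.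

Now the bookkeeping. Two bonds break: C8-C6 and C1-O9. C8-C2 rises to a double bond. C7-C1 rises to a double bond. O9-C6 rises to a double bond. C2-C7 drops to a single bond. On the right side I read a diene with C8 and C1 as its methylene ends. The aryl ring stays on C2 and the trifluoromethyl group stays on C7. C6 leaves with both its oxygens as carbon dioxide. That settles the atoms, and I commit to that.

Before any number, I want on the table what one would expect from the structures alone. The forecaster reasoned that both cleavages would belong to one concerted stage. It expected the two bonds to be out of step within that stage. The forecaster reasoned that C1-O9 would go ahead of C8-C6. The forecaster expected the oxygen lone pairs to help the loosening of the carbon-oxygen bond, since they would already be starting the second carbon-oxygen double bond. It assumed that C8 would have only allylic conjugation for support, so C8-C6 should trail. The forecaster thought the trifluoromethyl group on C7 would be mainly an inductive spectator. It expected that group to reinforce the unevenness between the two bonds. The forecaster judged the fragmentation close to neutral or modestly uphill in electronic energy, so it expected a late transition state. The forecaster argued that two single bonds would have to stretch before the new double bonds developed. It expected the aryl group on C2 to ease the barrier somewhat by spreading the developing allylic character.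

Now I follow the path from the reactant end. What follows is electronic energy at B3LYP-D3(BJ)/def2-SVP in the gas phase wherever nothing else is named, with each barrier counted from the minimum at the reactant end of the path. The bond orders are of Wiberg's kind, in the IAO basis and the charges are IAO charges. The two bonds to watch are the two that break. I stop at a point on the climb and read their lengths and orders. At 26% of the stretch of the path in which the bonds change the electronic energy at B3LYP-D3(BJ)/def2-SVP in the gas phase is 28.0 kcal/mol above the minimum at the reactant end of the path, with C8-C6 at 1.57 Å (bond order 0.88), C1-O9 at 1.92 Å (0.62).

Next question: where is the saddle point? The transition state comes at 52% of the stretch of the path in which the bonds change. How high does it stand? The calculation finds a barrier in electronic energy above the minimum at the reactant end of the path at B3LYP-D3(BJ)/def2-SVP in the gas phase that comes to 36.2 kcal/mol. Beside it stands a barrier in electronic energy above the minimum at the reactant end of the path at ωB97M-V/def2-TZVP//B3LYP-D3(BJ)/def2-SVP in the gas phase that comes to 42.5 kcal/mol. On that height, the blind forecast of 38.0 kcal/mol for the barrier in electronic energy above the minimum at the reactant end of the path at B3LYP-D3(BJ)/def2-SVP in the gas phase was 1.8 kcal/mol too high, which counts as a hit. Now its position. The blind forecast that the transition state would be late does not hold: judged by how far the bond changes have come, the transition state is central.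

Do C8-C6 and C1-O9 change together or one after the other? C1-O9 reaches half of its change at 38% of the stretch of the path in which the bonds change, and C8-C6 reaches half of its change at 62% of that stretch. Concerning the sequence, the blind forecast that C1-O9 would change before C8-C6 along the path holds: along the path C8-C6 lags behind C1-O9. How many stages does the path have? The forecast that the path would run in one stage holds: along the path the bonds change in one stage.

I look once more at the same two bonds, near the far edge of the stretch. At 97% of the stretch of the path in which the bonds change the electronic energy at B3LYP-D3(BJ)/def2-SVP in the gas phase is 17.4 kcal/mol above the minimum at the reactant end of the path, with C8-C6 at 2.33 Å (bond order 0.09), C1-O9 at 2.52 Å (0.02). The point at 97% of that stretch is not the path's end: its energy stands 20.1 kcal/mol above the minimum at the product end of the path. The step has a reaction energy in electronic energy between the minima at the two ends of the path at B3LYP-D3(BJ)/def2-SVP in the gas phase that comes to -2.7 kcal/mol.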